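`CO[c:2]1[cH:7][cH:3]o[cH:4]1.C[N:1]=[O:8]>>CO[C:2]1=[CH:7][C@H:3]2O[C@@H:4]1[N:1](C)[O:8]2`

`Br[c:2]1[cH:7][cH:3]o[cH:4]1.C[N:1]=[O:8]>>C[N:1]1[C@H:4]2O[C@H:3]([CH:7]=[C:2]2Br)[O:8]1`

Each of the two reactions drawn here, read from left to right, is a hetero-Diels-Alder reaction of a diene with a heterodienophile.

One swap separates the drawings: C2 of the furan carries a methoxy group in the methoxy member and a bromine atom in the bromo member. Everything else is shared, so the bond changes get written once. The furan is a five-membered ring: its oxygen is flanked by C3 and C4, with C7 bonded to C3 and C2 bonded to C4. The partner in both members is nitrosomethane, with a methyl group on N1 and a double bond N1-O8. Two bonds form: C4-N1 and C3-O8. Nothing is cut outright. N1-O8 drops to a single bond, C4-C2 and C7-C3 each drop to a single bond, and C2-C7 rises to a double bond. The varied group sits on neither reacting end: C2 is next to C4, one atom of the new C4-N1 bond, and C7 lies between C2 and C3. In each product, C3 and C4 are bridgeheads joined three ways: through the ring oxygen, through C7 and C2, and through O8 and N1. The group stays on C2, and the methyl stays on N1.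

Each structure is optimised at B3LYP-D3(BJ)/def2-SVP, and the harmonic frequencies are computed on it at the same level; the level B3LYP-D3(BJ)/def2-SVP and the gas phase hold for every barrier here; gaps of 1.0 kcal/mol or less are left uncalled; either member's barrier starts from the separated molecules; for the free energies every molecule counts as an ideal gas at 1 atm and 298.15 K; two freely moving molecules have become one body at the saddle point, which trades translation and rotation for vibration, and the free energy counts this trade where the electronic energy does not.

In electronic energy the calculation gives 9.8 kcal/mol for the methoxy member and 12.4 kcal/mol for the bromo member, a gap of 2.6 kcal/mol with the methoxy member as the lower.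

The methoxy member's barrier stands at 25.2 kcal/mol and the bromo member's at 28.0 kcal/mol in free energy, a gap of 2.8 kcal/mol with the methoxy member as the lower.

With the change of the kind of energy the methoxy member's barrier moves by +15.4 kcal/mol and the bromo member's by +15.6 kcal/mol; taken as the bromo member's barrier less the methoxy member's, the gap is +2.6 kcal/mol in electronic energy and +2.8 kcal/mol in free energy, a move of 0.2 kcal/mol.

Among 509 counted pairs that 516 reactions of the class form, a barrier's move has a median size of 15.2 kcal/mol, a gap's move one of 0.4 kcal/mol, and eight of ten gaps move by no more than 0.7 kcal/mol; of the 357 pairs whose gap is called in electronic energy, the order is kept in free energy by 325, turned round by none and too close to call for 32; the count holds this pair too.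

Should a further pair of this class come up, the gap in free energy is estimated as the gap in electronic energy, plus or minus 0.7 kcal/mol in eight cases of ten; the barriers themselves move at least twice as far: 15.2 kcal/mol in the median against 0.4 kcal/mol; how true the harmonic treatment is lies outside these numbers.

For this pair the gap's move is 0.2 kcal/mol: within the 0.7 kcal/mol of eight in ten; the methoxy member has the lower barrier in electronic energy and in free energy alike: the order holds.

How often such an estimate holds was counted on some computed cases of the class; for further cases it may hold less often.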